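What sits on the reacting atoms in `C/[CH:4]=[CH:7]/[C:8](N)=[O:2]>>C[C@H:4]1[O:2][C:8](N)=[CH:7]1`? C4 carries a methyl group and a hydrogen, C7 carries a hydrogen, and C8 carries an amino group and the doubly bonded oxygen O2.

In this step, as in every member of its class, a carbon-oxygen bond forms, a carbon-carbon single bond becomes a double bond, a carbon-carbon double bond becomes a single bond and a carbon-oxygen double bond becomes a single bond; the members are steps that start from one molecule, all from a public data set and recomputed here. The sorting looks at the changing bonds and at which of them share an atom, at nothing beyond in the molecule; the members hold up to 9 non-hydrogen atoms.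

What kind of molecule is the reactant? It is an open-chain amide with no ring. C4 and C7 share a carbon-carbon double bond, and C7 is bonded to C8, the carbon of the amide group. The methyl group and the amide group stand trans across the double bond, as drawn. O2 and C4 lie three bonds apart, along the path through C8 and C7.

Which bonds change, and between which atoms? C4-O2 forms, joining the amide oxygen to the carbon that bears the methyl group. C7-C4 drops to a single bond, C8-C7 rises to a double bond, and C8-O2 drops to a single bond. At the saddle point the reacting atoms C4, C7, C8 and O2 form a ring of four atoms.

What is new in the product? It holds a four-membered ring with one oxygen and a carbon-carbon double bond inside the ring. C4 is now a stereocentre, bearing the methyl group, a hydrogen and the ring oxygen. C8 bears the amino group and that same oxygen.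

Barriers from the minimum at the reactant end of the path, in electronic energy, in the gas phase, on geometries optimised at B3LYP-D3(BJ)/def2-SVP.

The barrier of this step: 57.7 kcal/mol at B3LYP-D3(BJ)/def2-SVP; 56.2 kcal/mol at ωB97M-V/def2-TZVP; the move, -1.5 kcal/mol. Among the 123 steps of its class computed alike the median move is -2.1 kcal/mol; between -4.3 kcal/mol and -0.6 kcal/mol lie eight of ten: this step lies inside that span.

The class moves by -2.1 kcal/mol in the median, by less than its allowance; on a single step the median may help or not; what carries over to a next step computed alike is the barrier at B3LYP-D3(BJ)/def2-SVP plus the class's median, with an allowance of 2.2 kcal/mol, as an estimate of the barrier at ωB97M-V/def2-TZVP: it held in eight of ten or more of these steps. Taken as it is, this step's barrier at B3LYP-D3(BJ)/def2-SVP misses the one at ωB97M-V/def2-TZVP by 1.5 kcal/mol; once the median is added the distance is 0.6 kcal/mol (the sum: 55.6 kcal/mol): within the allowance. This step belongs to the 123 steps counted.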